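Take a look at the groups around the reacting atoms in `COCC[C:3](C)([CH3:4])[O:7][C:9](SC)=[S:2]>>COCC[C:3](C)=[CH2:4].CS[C:9](=[O:7])[SH:2]`. C3 carries O7, the methyl carbon C4 with its hydrogen H4, a second methyl group and a methoxyethyl chain. O7 is bonded to C9, and C9 holds a methylthio group and a double bond to S2. The step drawn here, read from left to right, is a Chugaev elimination.

Now read the two sides of the drawing against each other, as you would on the board. What has to happen to H4? It moves from C4 to S2: H4-S2 forms and H4-C4 breaks. What else changes? C3-O7 breaks as well, and you are left with two molecules: `[CH2:4]=[C:3](C)CCOC`, which keeps the methoxyethyl chain, and `CS[C:9](=[O:7])[SH:2]`, which keeps the methylthio group. So one bond forms and two break. On the carbon side, C4-C3 rises to a double bond. On the other side, O7-C9 rises to a double bond and C9-S2 drops to a single bond. Count round H4, C4, C3, O7, C9 and S2, and you have the ring of six atoms that the reacting atoms form at the transition state.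

Let us follow the path now, with two conventions to settle first. What follows is electronic energy at B3LYP-D3(BJ)/def2-SVP in the gas phase, with each barrier counted from the minimum at the reactant end of the path, wherever nothing else is named. By bond order is meant the Wiberg bond order in the IAO basis.

On the way up, look at H4 and at O7: at 52% of the stretch of the path in which the bonds change, the electronic energy at B3LYP-D3(BJ)/def2-SVP in the gas phase is 27.4 kcal/mol above the minimum at the reactant end of the path, with H4-S2 at 2.08 Å (bond order 0.14), H4-C4 at 1.14 Å (0.76), C3-O7 at 2.22 Å (0.27).

Do C3-O7 and H4-S2 change together or one after the other? Along the path C3-O7 changes before H4-S2. And how do the two bonds at H4 behave? Along the path H4-C4 and H4-S2 change together. Take C3-O7 by itself: C3-O7 reaches half of its change at 37% of the stretch of the path in which the bonds change. Then look at H4-S2: H4-S2 reaches half of its change at 81% of that stretch. Along the path the bonds change in one stage.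

Where does the transition state lie? 70% of the stretch of the path in which the bonds change lies before the transition state. In the calculation, this transition state poses a barrier that comes to 28.4 kcal/mol in electronic energy above the minimum at the reactant end of the path at B3LYP-D3(BJ)/def2-SVP in the gas phase. Beside it stands a barrier that comes to 35.1 kcal/mol in electronic energy above the minimum at the reactant end of the path at ωB97M-V/def2-TZVP//B3LYP-D3(BJ)/def2-SVP in the gas phase. How far have the bonds come at that point? Judged by how far the bond changes have come at the transition state, 49% on average (under 40% early, over 60% late), the transition state is central; the per cent of the stretch says where it lies on the way, which is another measure. Which has come further there, C3-O7 or H4-S2? At the transition state, H4-S2 is less advanced than C3-O7.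

Now go on down the computed path and look once more at H4, between C4 and S2, and at O7: at 98% of the stretch of the path in which the bonds change, the electronic energy at B3LYP-D3(BJ)/def2-SVP in the gas phase is 19.4 kcal/mol above the minimum at the reactant end of the path, with H4-S2 at 1.38 Å (bond order 0.85), H4-C4 at 1.83 Å (0.10), C3-O7 at 2.56 Å (0.02). At 98% of that stretch the path is not yet at its end: the energy there lies 13.4 kcal/mol above the minimum at the product end of the path. Last comes a reaction energy of 6.0 kcal/mol in electronic energy between the minima at the two ends of the path at B3LYP-D3(BJ)/def2-SVP in the gas phase.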